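In `C=C[C:1]#[N+:4][O-:7].C1COC([C:6]#[N:9])O1>>C=C[c:1]1[n:4][o:7][c:6](C2OCCO2)[n:9]1`, the bonds that have to be made are C1-N9 and O7-C6, and no bond has to break outright. As drawn, from left to right, this step is a 1,3-dipolar cycloaddition of a nitrile oxide to a nitrile. One reactant, `C=C[C:1]#[N+:4][O-:7]`, is a nitrile oxide: C1 is triply bonded to N4, N4 bears a formal positive charge, and O7, the terminal oxygen on N4, bears a formal negative charge. C1 also carries a vinyl group. The other reactant, `[N:9]#[C:6]C1OCCO1`, is a nitrile: C6 is triply bonded to N9, the terminal atom of the cyano group. C6 is attached to a dioxolane ring, at the ring carbon that stands between the two ring oxygens. The product, `C=C[c:1]1[n:4][o:7][c:6](C2OCCO2)[n:9]1`, is an oxadiazole, a neutral ring of five atoms that runs C1, N4, O7, C6, N9 and closes back onto C1. The new bond C1-N9 closes this ring on one side, and the new bond O7-C6 closes it on the other. C1-N4 and N9-C6, triple bonds on the reactant side, are drawn as double bonds in the ring. The formal charges on N4 and O7 are absent from the product. The two levels differ in how the energy is computed, not in the structures: the geometries are those of B3LYP-D3(BJ)/def2-SVP; electronic energies in the gas phase are used throughout; by reaction energy is meant the difference between the separate, relaxed molecules of the two sides. For this step the calculation gives a reaction energy of -57.8 kcal/mol at B3LYP-D3(BJ)/def2-SVP and of -51.6 kcal/mol at B3LYP-D3(BJ)/def2-TZVP, a shift of +6.2 kcal/mol. Over 66 counted steps of this class, the shift has its median at +5.7 kcal/mol; +4.7 kcal/mol to +6.2 kcal/mol holds eight of ten; this step is among those counted and lies at the upper end of that span. Given a further step of the class, add 5.7 kcal/mol to the value at B3LYP-D3(BJ)/def2-SVP, and the result estimates that step's reaction energy at B3LYP-D3(BJ)/def2-TZVP; 1.0 kcal/mol is the margin (how far that span reaches from its median); the margin is on the shift between the two levels alone, not on how accurate either level is. Applied to this step, the rule turns -57.8 kcal/mol into -52.1 kcal/mol (plus 5.7 kcal/mol), against -51.6 kcal/mol at B3LYP-D3(BJ)/def2-TZVP; the two values lie 0.5 kcal/mol apart, inside the margin.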